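`C[C:6]1=[N+:2]([O-:3])CCC1.C/[CH:1]=[CH:5]/C=O`

C6-C5 and O3-C1 are the two bonds that have to be made, in the reaction `C[C:6]1=[N+:2]([O-:3])CCC1.C/[CH:1]=[CH:5]/C=O>>C[C@:6]12CCC[N:2]1[O:3][C@H:1](C)[C@H:5]2C=O`. As drawn, from left to right, this step is a 1,3-dipolar cycloaddition of a nitrone to an alkene. C6-N2 drops to a single bond. C5-C1 drops to a single bond.

Start with the ring partner, `C[C:6]1=[N+:2]([O-:3])CCC1`. Its ring has five atoms, one of them nitrogen. C6 sits in that ring, carries a methyl group and is double-bonded to N2. N2 carries the formal positive charge, and O3, attached to N2, carries the formal negative charge. The other partner is `C/[CH:1]=[CH:5]/C=O`, a chain of four carbons ending in a formyl group. C5 bears that formyl group, C1 bears the methyl group, and C5 and C1 are joined by the double bond. So C6, the carbon end of the ring partner, has to bond to C5, and O3, its oxygen end, has to bond to C1.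

The product `C[C@H:1]1[O:3][N:2]2CCC[C@:6]2(C)[C@@H:5]1C=O` has a new five-membered ring fused to the old one. Going round the new ring one meets N2, O3, C1, C5 and C6. C6 keeps its methyl group and now stands at the ring fusion, still bonded to N2.

Those are the structures; now the path, read from the reactant end. For the numbers that come next, unless the sentence names something else, read every energy as electronic energy at B3LYP-D3(BJ)/def2-SVP in the gas phase and every barrier as measured from the complex of the two partners. In the same way, by bond order is meant the Wiberg bond order in the IAO basis, by charge the IAO charge. The atoms to watch on the way are C6 with C5 and O3 with C1, the pairs that end up bonded. At 3% of the stretch of the path in which the bonds change, the electronic energy at B3LYP-D3(BJ)/def2-SVP in the gas phase is 3.5 kcal/mol above the complex of the two partners, with C6-C5 at 2.83 Å (bond order 0.04), O3-C1 at 2.40 Å (0.11).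

Where do C6 and C5, and O3 and C1, stand at the next point worth reading? At 50% of that stretch the energy is 13.9 kcal/mol, with C6-C5 at 2.36 Å (bond order 0.25), O3-C1 at 1.89 Å (0.45). The path goes on beyond the point at 50% of that stretch: the energy there is still 20.5 kcal/mol above the minimum at the product end of the path. The calculation gives a reaction energy of -6.6 kcal/mol at B3LYP-D3(BJ)/def2-SVP in the gas phase, in electronic energy, between the minima at the two ends of the path.

Where on this path does the transition state lie? The transition state lies at 56% of the stretch of the path in which the bonds change. How high is the climb to it? The computed climb comes out as a 14.4 kcal/mol barrier at B3LYP-D3(BJ)/def2-SVP in the gas phase, in electronic energy, above the complex of the two partners. Beside it stands a 15.0 kcal/mol barrier at ωB97M-V/def2-TZVP//B3LYP-D3(BJ)/def2-SVP in the gas phase, in electronic energy, above the complex of the two partners. This transition state is endo, with the formyl group on C5 as the reference, and s-trans.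

How far have the two forming bonds come at the transition state? Early or late is judged here by the bond orders: on average the two forming bonds have come 46% of their way at the transition state (early under 40%, late over 60%), which makes it central; the place on the way, in per cent of the stretch, is a second measure. The path has a single stage.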